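`COC[C@@H:6]1[CH:9]=[CH:2][CH2:5][O:4][S@:1]1=O`

The single change between the two reactants is the group on C6: a methoxymethyl group in one member, a 2-methoxyphenyl group in the other. The methoxymethyl member starts from `COC[C@@H:6]1[CH:9]=[CH:2][CH2:5][O:4][S@:1]1=O` and the 2-methoxyphenyl member from `COc1ccccc1[C@@H:6]1[CH:9]=[CH:2][CH2:5][O:4][S@:1]1=O`. Each is a six-membered ring of S1, O4, C5, C2, C9 and C6, with a double bond between C9 and C2 and a second oxygen atom doubly bonded to S1. Both members give a diene and sulfur dioxide in one step, drawn for the methoxymethyl member as `COC[C@@H:6]1[CH:9]=[CH:2][CH2:5][O:4][S@:1]1=O>>COC/[CH:6]=[CH:9]/[CH:2]=[CH2:5].O=[S:1]=[O:4]`. C6-S1 breaks, C5-O4 breaks, C6-C9 rises to a double bond, C2-C5 rises to a double bond, S1-O4 rises to a double bond, and C9-C2 drops to a single bond. The varied group stands directly on C6, an atom that loses a bond. C5, the carbon of the other breaking bond, is reached from C6 through C9 and C2. What does the change on C6 do to the barrier? How long is C6-S1, the bond at the changed carbon, at each transition state, and how long is C5-O4, the bond at the other end of the chain? What charge sits on the atoms that lose their partners, and where does the step end?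

The level is ωB97M-V/def2-TZVP//B3LYP-D3(BJ)/def2-SVP in the gas phase and the energies are given in electronic energy, unless something else is named; a barrier is counted from the reactant at its lowest located minimum. On the barrier, the calculation finds that from the methoxymethyl member to the 2-methoxyphenyl member the barrier in electronic energy above the reactant at its lowest located minimum at ωB97M-V/def2-TZVP//B3LYP-D3(BJ)/def2-SVP in the gas phase goes up by 2.1 kcal/mol, from 25.9 kcal/mol to 28.0 kcal/mol. The two transition states come next; the charges are IAO charges and the bond orders are of Wiberg's kind, in the IAO basis, at B3LYP-D3(BJ)/def2-SVP. The bond at the changed carbon is the one to ask about now: C6-S1 at the transition state of the methoxymethyl member, 2.32 Å, is shorter than that bond at the transition state of the 2-methoxyphenyl member, 2.45 Å. The other breaking bond is the one at C5: C5-O4 at the transition state of the methoxymethyl member, 1.95 Å, is longer than that bond at the transition state of the 2-methoxyphenyl member, 1.86 Å. At the carbon ends of these two bonds, the two members are about the same in the charge on C6 and the charge on C5, all at the transition state. Along the path, the transition state is central in both members. The step ends with the diene and sulfur dioxide apart: the reaction energy in electronic energy between the separate, relaxed molecules of the two sides at ωB97M-V/def2-TZVP//B3LYP-D3(BJ)/def2-SVP in the gas phase for the methoxymethyl member, 8.7 kcal/mol, and that for the 2-methoxyphenyl member, 8.5 kcal/mol, are about the same. For the barriers there is one further comparison: the barrier in electronic energy above the reactant at its lowest located minimum at B3LYP-D3(BJ)/def2-SVP in the gas phase for the methoxymethyl member, 20.7 kcal/mol, is higher than that for the 2-methoxyphenyl member, 19.6 kcal/mol. Returning to the transition states, the methoxymethyl member shows a charge of -0.66 e on O4 at the transition state of the methoxymethyl member, and the 2-methoxyphenyl member shows a charge of -0.64 e on O4 at the transition state of the 2-methoxyphenyl member. The sulfur atom S1 carries a charge as well: the charge on S1 at the transition state of the methoxymethyl member, 1.23 e, is more positive than that at the transition state of the 2-methoxyphenyl member, 1.18 e. Does the charge on S1 go along with the barrier here? In this pair the lower barrier in electronic energy above the reactant at its lowest located minimum at ωB97M-V/def2-TZVP//B3LYP-D3(BJ)/def2-SVP in the gas phase goes with the more positive charge on S1 at the transition state.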